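`c1cc([C+]([CH:6]=[CH2:4])[CH:5]=[CH2:7])co1>>c1cc(C2=[CH:5][CH2:7][CH2:4][CH+:6]2)co1`

`FC(F)[C+]([CH:6]=[CH2:4])[CH:5]=[CH2:7]>>FC(F)C1=[CH:5][CH2:7][CH2:4][CH+:6]1`

Taken from left to right as drawn, each of the two reactions is a 4 pi electrocyclic ring closure of a pentadienyl cation.

The single change between the two structures is one group: the 3-furyl member carries a 3-furyl group on the carbon where the difluoromethyl member carries a difluoromethyl group. On the left-hand side of each reaction stands an open-chain cation, in which an unlabelled carbon holds the formal positive charge and is bonded to that group and to two vinyl arms, one made up of C6 and C4, the other of C5 and C7, with C6 and C5 attached to the unlabelled carbon. On the right-hand side stands a cation with a five-membered carbon ring. The bond that the right-hand side has and the left-hand side has not is C4-C7, between the two terminal carbons, and it closes the ring. C4-C6 and C5-C7, double on the left, are single bonds on the right. The bond from the unlabelled carbon to C5, single on the left, is double on the right, and the formal positive charge stands on C6 there. The changed group therefore sits on an atom whose bonds change, next to C5 and C6 on each side. On the right that atom is the ring carbon between C5 and C6. C4 and C7 each stand two bonds from it, on both sides.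

Two reaction energies within 1.0 kcal/mol of each other are too close to call; otherwise the more negative one is named as the lower; the structures of reactants and products were optimised once, in the gas phase, and both media use them; for both members the reaction energy is taken between the reactant and the product, each at its lowest located minimum, right-hand side less left-hand side; what is compared throughout is the electronic reaction energy at B3LYP-D3(BJ)/def2-SVP.

The 3-furyl member has a reaction energy of -7.4 kcal/mol in the gas phase, the difluoromethyl member one of -22.7 kcal/mol: a difference of 15.3 kcal/mol, and the difluoromethyl member lies lower.

For the reaction energy in a conductor-like polarizable continuum model of toluene the calculation returns -10.3 kcal/mol for the 3-furyl member and -24.8 kcal/mol for the difluoromethyl member: the difluoromethyl member is lower in reaction energy by 14.5 kcal/mol.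

Run the difluoromethyl member's reaction forwards and the 3-furyl member's backwards, on paper: the energy of that exchange is the difluoromethyl member's reaction energy less the 3-furyl member's.

From the gas phase to the conductor-like model of toluene, -2.9 kcal/mol is the shift of the 3-furyl member's reaction energy and -2.1 kcal/mol that of the difluoromethyl member's: the difference goes from -15.3 kcal/mol to -14.5 kcal/mol, a change of 0.8 kcal/mol.

The count for this class covers 46 pairs built from 33 reactions: 1.1 kcal/mol is the median size of a difference's change, 2.6 kcal/mol that of a reaction energy's shift; in eight pairs out of ten the change is 2.0 kcal/mol or less; of 44 pairs with a lower member in the gas phase, that member is still the lower in the conductor-like model of toluene in 43, the other one in none, and the call is too close in 1; this pair was itself counted for the class.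

If a pair is a new one of this class, take the difference as it stands in the gas phase and use that value in the conductor-like model of toluene: eight pairs out of ten stay within 2.0 kcal/mol; in 43 of the 44 ranked pairs the lower member stays the same; a difference changes by 1.1 kcal/mol in the median, a reaction energy on its own shifts by 2.6 kcal/mol: at least twice as much; the counts compare one setting with the other and give no verdict on the continuum model.

This pair: a change of 0.8 kcal/mol in the difference, within the 2.0 kcal/mol that covers eight pairs in ten; in the gas phase as in the conductor-like model of toluene, the lower reaction energy belongs to the difluoromethyl member.

How often such an estimate holds was counted on some computed cases of the class; for further cases it may hold less often.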